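Here is what the first glance falls on: `O(C)C(C[C@H]1[C@@]2([CH:9]=[C:4]([O:7][CH2:3][CH:1]=[CH2:6])[C@@]1(C)[C@@]1(C(/C=C\[C@H]2OC(=O)/C(C)=C/C)=C2[C@]([C@@H](OC(C2)=O)c2ccoc2)(CC1)C)O)C)=O>>o1ccc(c1)[C@@H]1OC(CC2[C@@]1(C)CC[C@@]1([C@@]3(C)[C@@H](CC(OC)=O)[C@@](C)([C@H](OC(=O)/C(=C/C)C)/C=C\C=21)[C@@H:9]([C:4]3=[O:7])[CH2:6][CH:1]=[CH2:3])O)=O`. The forecaster pictured the atoms C3, O7, C4, C9, C6 and C1 in one cyclic arrangement. In kind, the step is a Claisen rearrangement of an allyl enol ether.

On the board, C6-C9 forms and C3-O7 breaks. C4-C9 becomes single and O7-C4 becomes double. C1-C3 turns into a double bond and C6-C1 turns into a single bond.

Now let us follow the reasoning made from the structures alone. The forecaster judged the enol double bond to be uneasy in its five-membered ring within a bridged bicycle. It reasoned that a ketone at C4 with a tetrahedral C9 should give some of that back. It argued that the alkyl substitution on C4 should steady a polarised transition state slightly. Both effects were expected to bring the barrier below that of the parent allyl vinyl ether. Against this, the forecaster thought of C9 as a neopentyl-like centre. The allyl terminus would have to approach it past the neighbouring quaternary carbon and its methyl group. That approach should take back part of the gain, and the forecaster concluded that the barrier should stay below the parent's by a reduced margin.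

On the geometry, the forecaster pictured a dissociative transition state with the breaking of C3-O7 running ahead of the making of C6-C9. It expected C3-O7 to be stretched. It expected C6-C9 to remain the longer distance. It reasoned that the surroundings of C9 and the donor substitution on C4 should keep C6-C9 a little longer than in the parent.

We turn now to the calculation. Behind both geometries and energies stands a neural network potential, OrbMol v2. The measure is gas-phase electronic energy, from the starting minimum.

The climb comes out as a 31.4 kcal/mol barrier. The blind guess of 28.0 kcal/mol for the barrier proved 3.4 kcal/mol too low. The balance of the whole step is a reaction energy of -19.5 kcal/mol between the path's two minima. The path began from one initial conformer.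

Next we take the breaking bond. The reactant shows a C3-O7 separation of 1.43 Å at the reactant end. At the saddle point we read a C3-O7 distance of 1.89 Å at the transition state. The forecast of 1.98 Å for C3-O7 was 0.09 Å too long.

The bond orders are of Wiberg's kind, computed with GFN2-xTB. The saddle point has a bond order of 0.44 for C3-O7 at the saddle. In the enol part of the ring we find a bond order of 1.44 for C4-C9 and a bond order of 1.39 for O7-C4. In the allyl part we find a bond order of 1.38 for C1-C3 and a bond order of 1.55 for C6-C1. The bond that forms carries a bond order of 0.33 for C6-C9.

Now the forming bond's lengths. In the product we see a C6-C9 distance of 1.54 Å at the product end of the path. The optimised saddle point has C6-C9 measuring 2.25 Å in the transition state. The forecast of 2.32 Å for C6-C9 was 0.07 Å too long. The potential imitates ωB97M-V in def2-TZVPD. The energy of the saddle point was lowered by three tenths of a kcal/mol, a shift fitted to DFT on similar steps.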